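`CC(C)(C)Oc1ccc(-[c:4]2[n:8][s:9][c:1](=O)[o:6]2)cc1`

Bonds that have to change here: C4-O6, S9-C1, C4-N8 and C1-O6, labels as in `CC(C)(C)Oc1ccc(-[c:4]2[n:8][s:9][c:1](=O)[o:6]2)cc1>>CC(C)(C)Oc1ccc([C:4]#[N+:8][S-:9])cc1.O=[C:1]=[O:6]`. As drawn, from left to right, this step is a loss of carbon dioxide from a 1,3,4-oxathiazol-2-one to a nitrile sulfide.

Notes on the left side. There is one molecule, a five-membered heterocycle carrying a benzene ring. Going round the heterocycle: C4, N8, S9, C1, O6, and O6 closes back onto C4. C4 sits between N8 and O6, and its third neighbour is a carbon of the benzene ring. C1 sits between S9 and O6, and it also carries a doubly bonded carbonyl oxygen, which has no label. The benzene ring has a tert-butoxy group para to C4, attached through its ether oxygen. That group and the benzene ring have no labelled atoms, and none of their bonds changes in this step.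

Now the changes. Two ring bonds break, C4-O6 and S9-C1. Cutting the ring at two places leaves two separate pieces, so one reactant molecule becomes two product molecules. The piece holding C1, O6 and the carbonyl oxygen is carbon dioxide, with C1-O6 drawn as a double bond and C1 bearing two doubly bonded oxygens. The other piece keeps the aryl group on C4, and C4-N8 is drawn there as a triple bond. The nitrogen-sulfur link of the old ring stays, and it now ends the chain: N8 bears a formal positive charge and S9 a formal negative charge.

Counted from the reactant at its lowest located minimum: electronic energies, gas phase, geometries from B3LYP-D3(BJ)/def2-SVP throughout. Between B3LYP-D3(BJ)/def2-SVP and ωB97M-V/def2-TZVP this step's barrier moves by +6.9 kcal/mol: from 33.0 kcal/mol to 39.9 kcal/mol. The 97 steps of its class computed alike show +7.5 kcal/mol in the median for that change, eight of ten between +6.5 kcal/mol and +8.0 kcal/mol: this step lies inside that span. The barrier at B3LYP-D3(BJ)/def2-SVP with the class's median added came within 1.0 kcal/mol of the barrier at ωB97M-V/def2-TZVP in eight of ten or more of these steps: allow for as much on a next step of the class. On this step itself 33.0 kcal/mol with the median added gives 40.5 kcal/mol, 0.6 kcal/mol from the 39.9 kcal/mol at ωB97M-V/def2-TZVP: within that allowance.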